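You have two molecules in front of you, so start with what sits on their reacting atoms: `[CH3:1][OH:5].COC(C[C:3](C)=[O:9])OC>>[CH2:1]=[O:5].COC(C[C@@H:3](C)[OH:9])OC`. The step drawn here, read from left to right, is an uncatalysed transfer of two hydrogens from an alcohol to a carbonyl group.

What is the alcohol here? It is methanol, `[CH3:1][OH:5]`: C1 carries three hydrogens, H1 among them, and O5 carries H5. Carbon C1 bears no other carbon at all.

And the carbonyl compound? It is the ketone `COC(C[C:3](C)=[O:9])OC`. C3 is the carbonyl carbon, doubly bonded to O9, with a methyl group on one side and a methylene group on the other. That methylene group leads on to a carbon with one hydrogen and two methoxy groups. This acetal carbon lies two bonds away from C3, and its groups are drawn the same on both sides of the arrow.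

Which bonds change? Track the two hydrogens. H1 moves from carbon to carbon: H1-C1 breaks and H1-C3 forms. H5 moves from oxygen to oxygen: O5-H5 breaks and H5-O9 forms. What happens to the two carbon-oxygen bonds in the same step? C1-O5 rises to a double bond, and C3-O9 drops to a single bond.

What do you have on the right? One product is formaldehyde, `[CH2:1]=[O:5]`. The other is the secondary alcohol `COC(C[C@@H:3](C)[OH:9])OC`, in which C3 now bears the former H1 and a hydroxyl group and is drawn with one configuration.

Counted from the separated molecules: electronic energies, gas phase, geometries from B3LYP-D3(BJ)/def2-SVP throughout. This step's barrier reads 21.5 kcal/mol at B3LYP-D3(BJ)/def2-SVP and 28.3 kcal/mol at B3LYP-D3(BJ)/def2-TZVP, a move by +6.8 kcal/mol. For that change the class's median is +5.4 kcal/mol over 75 steps computed alike; eight of ten lie between +4.5 kcal/mol and +6.1 kcal/mol; this step lies over the upper end of that span. Add the class's median to a barrier at B3LYP-D3(BJ)/def2-SVP: in eight of ten or more of these steps the sum lay within 0.9 kcal/mol of the barrier at B3LYP-D3(BJ)/def2-TZVP; on a next step of the class allow for as much. For this step the sum is 26.9 kcal/mol and the barrier at B3LYP-D3(BJ)/def2-TZVP 28.3 kcal/mol: 1.4 kcal/mol apart, outside the allowance; without the median added the miss is 6.8 kcal/mol; this step is itself among the 75 steps counted.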